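`Fc1ccccc1[C:1]#[N+:7][S-:2].CO[CH:4]=[CH2:6]>>CO[C@@H:4]1[S:2][N:7]=[C:1](c2ccccc2F)[CH2:6]1`

`Fc1ccccc1[C:1]#[N+:7][S-:2].C[CH:4]=[CH2:6]>>C[C@H:4]1[S:2][N:7]=[C:1](c2ccccc2F)[CH2:6]1`

Each of the two reactions drawn here, read from left to right, is a 1,3-dipolar cycloaddition of a nitrile sulfide to an alkene.

The single change between the two structures is the group on C4 of the alkene: the methoxy member carries a methoxy group there, bonded through its oxygen atom, and the methyl member carries a methyl group. The alkene is methyl vinyl ether in the methoxy member and propene in the methyl member; its other end, C6, is an unsubstituted methylene carbon in both. The nitrile sulfide is the same molecule in both members: an ortho-fluorophenyl group stands on C1, a triple bond joins C1 to N7, N7 bears a formal positive charge, and the terminal S2 bears a formal negative charge. In both reactions two bonds form, C1-C6 and S2-C4, and no bond breaks outright. C6-C4 drops to a single bond, and C1-N7 is drawn as a double bond in the product. The changed group sits directly on C4, an atom that gains a bond. Each product is a five-membered ring of one sulfur, one nitrogen and three carbon atoms, a dihydroisothiazole. Its atoms run S2, N7, C1, C6, C4, and C4 is now a stereocentre.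

At 1.0 kcal/mol or less a gap counts as too close to call; the zero of both barriers is the separated molecules; the geometries come from the gas phase for both media; electronic energy and the level B3LYP-D3(BJ)/def2-SVP hold for every barrier here. The methoxy member comes to a barrier of 4.4 kcal/mol in the gas phase, the methyl member to one of 5.4 kcal/mol; at 1.0 kcal/mol apart the two are too close to call. In a conductor-like polarizable continuum model of toluene, the methoxy member has a barrier of 5.1 kcal/mol and the methyl member one of 6.3 kcal/mol: the methoxy member has the lower one, by 1.2 kcal/mol. From the gas phase to the conductor-like model of toluene the methoxy member's barrier moves by +0.7 kcal/mol and the methyl member's by +0.9 kcal/mol; the gap between the two, counted as the methyl member's barrier less the methoxy member's, changes from +1.0 kcal/mol to +1.2 kcal/mol, by 0.2 kcal/mol. Across 522 counted pairs of 364 reactions in this class, barriers move by 1.5 kcal/mol in the median, gaps by 0.3 kcal/mol, each taken without its sign; in eight of ten pairs the gap moves by 0.6 kcal/mol at most; 284 of the pairs have a gap that is called in the gas phase: in the conductor-like model of toluene the order is kept in 258 of these, turned round in none and too close to call in 26; this pair is one of those counted. For a further pair of this class, take the gap in the gas phase as the estimate of the gap in the conductor-like model of toluene, usually to within 0.6 kcal/mol; against a gap's 0.3 kcal/mol, a barrier's own median move is 1.5 kcal/mol: twice as much or more; what is counted is how the change of medium carries through a pair, not the error of the continuum model. Here the gap moves by 0.2 kcal/mol and so lies within the 0.6 kcal/mol that eight of ten keep; and an order that cannot be called in the gas phase is called in the conductor-like model of toluene: the lower barrier is the methoxy member's.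

How often such an estimate holds was counted on some computed cases of the class; for further cases it may hold less often.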